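What changes between the two sides of this step, bond by bond? Start with the groups at the reacting atoms in the molecule on the left, `C/[N:1]=[CH:8]/[CH:4]=[C:7](/C(F)(F)F)[O:2][SiH:5](C)C`. O2 carries Si5, and Si5 carries one hydrogen and two methyl groups. O2 is bonded to C7, which also bears the trifluoromethyl group and is doubly bonded to C4. N1 carries a methyl group and is doubly bonded to C8, and C8 and C4 each carry one hydrogen. This molecule is an imine whose carbon end is joined to a silyl enol ether. On the right stands `C[N:1](/[CH:8]=[CH:4]\[C:7](C(F)(F)F)=[O:2])[SiH:5](C)C`. The step drawn here, read from left to right, is a 1,5-shift of a silyl group from oxygen to nitrogen. The new bond on the product side is N1-Si5, and the bond that is gone is O2-Si5. C7-O2 rises to a double bond. C4-C7 drops to a single bond. C8-C4 rises to a double bond. N1-C8 drops to a single bond. N1 has three single bonds on this side, to its methyl group, to C8 and to Si5. The product is an enamine with silicon on its nitrogen, and its C4 is joined to the carbon of a trifluoromethyl ketone. The geometries come from B3LYP-D3(BJ)/def2-SVP and stay the same at both levels; the energies are electronic, in the gas phase; a reaction energy is the difference between the reactant and the product, each at its lowest located minimum. The reaction energy of this step is 2.9 kcal/mol at M06-2X/def2-TZVP, 1.4 kcal/mol at ωB97M-V/def2-TZVP: a shift of -1.5 kcal/mol. For this class (66 counted steps), the median shift is -1.4 kcal/mol and eight of ten fall between -2.1 kcal/mol and -0.7 kcal/mol; among those counted, this step lies inside that span. Given a further step of the class, take 1.4 kcal/mol off its reaction energy at M06-2X/def2-TZVP to estimate the one at ωB97M-V/def2-TZVP, with a margin of 0.7 kcal/mol (how far the span above reaches from its median); it is the shift's spread that the margin measures: how near either level comes to the true value is another matter. This step by the rule: 2.9 kcal/mol less 1.4 kcal/mol comes to 1.5 kcal/mol, where ωB97M-V/def2-TZVP gives 1.4 kcal/mol, 0.1 kcal/mol away, inside the margin.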